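`[H]/N=[C:7](\[CH:5]=[CH:8]/C)[NH:1]C`

A methyl group sits on each of two reacting atoms, N1 and C8, in `[H]/N=[C:7](\[CH:5]=[CH:8]/C)[NH:1]C>>[H]/N=[C:7]1\[CH-:5][C@H:8](C)[N@@H+:1]1C`. This step is classed by the bonds that change in it: a carbon-nitrogen bond forms and a carbon-carbon double bond becomes a single bond; the other members are steps that start from one molecule, taken from a public data set and computed anew, that share this pattern. Membership goes by the changing bonds and by which of them share an atom, not by what else the molecule bears; the largest member has 10 non-hydrogen atoms. The reactant is an open-chain amidine, neutral as drawn. Its amidine carbon C7 carries three groups: an imino group with one hydrogen on its nitrogen, the amine nitrogen N1, and a propenyl chain attached through C5. N1 bears one hydrogen and its methyl group. The chain holds a carbon-carbon double bond between C5 and C8; each of these two carbons bears one hydrogen, and C8 is the chain carbon that carries the methyl group. N1 and C8 stand at the two ends of the atom sequence N1, C7, C5, C8, with C7 and C5 between them. In the step, the new bond N1-C8 forms and C5-C8 drops to a single bond. At the saddle point the reacting atoms N1, C7, C5 and C8 form a ring of four atoms. The product is drawn as a four-membered ring closed by the new N1-C8 bond. In it, N1 bears a formal positive charge, C5 bears a formal negative charge with its one hydrogen, and C8 is a stereocentre. Measured from the minimum at the reactant end of the path, the two barriers share one level, B3LYP-D3(BJ)/def2-SVP, which also gave geometries and harmonic frequencies; the gas counts as ideal, 1 atm, 298.15 K; in this class one molecule passes through the saddle point. The Gibbs free energy of activation is the electronic barrier plus the changes in zero-point energy and thermal enthalpy, plus the entropy term, which is minus the temperature times the change in entropy. This step's barrier: 61.7 kcal/mol in electronic energy, 61.3 kcal/mol in free energy; the correction is -0.4 kcal/mol. In the 77 steps counted for this class the median correction is -1.3 kcal/mol, four in five from -2.6 kcal/mol to 0.0 kcal/mol; this step's correction lies inside that range. Taking 1.3 kcal/mol off the electronic barrier of each of these steps gave the one in free energy to within 1.3 kcal/mol in at least four cases in five: the margin to keep. The rule's answer for this step is 60.4 kcal/mol, the calculated barrier 61.3 kcal/mol; they part by 0.9 kcal/mol: inside the margin.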